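The ethyl member: `CC[C:6]1=[CH:2][CH2:9][N:7]=[N:8][C@H:5]1c1ccccc1>>CC/[C:6]([CH:2]=[CH2:9])=[CH:5]\c1ccccc1.[N:7]#[N:8]`

The chloro member: `Cl[C:6]1=[CH:2][CH2:9][N:7]=[N:8][C@@H:5]1c1ccccc1>>Cl/[C:6]([CH:2]=[CH2:9])=[CH:5]\c1ccccc1.[N:7]#[N:8]`

The two reactions drawn here belong to one class: read from left to right, each is a retro-Diels-Alder loss of dinitrogen from a 3,6-dihydropyridazine to a diene.

The single change between the two structures is the group on C6: the ethyl member carries an ethyl group there, the chloro member a chlorine atom. Each reactant is a six-membered ring with two bonded nitrogen atoms and two doubly bonded carbon atoms. Read around the ring, the atoms run C6, C2, C9, N7, N8, C5 and back to C6, with a double bond between the two nitrogen atoms and another between C6 and C2. C5 bears a phenyl group and one hydrogen, C2 bears one hydrogen, and C9 is a methylene carbon. In both reactions two ring bonds break, C9-N7 and C5-N8, and the ring opens. C2-C6 drops to a single bond. C9-C2 rises to a double bond, and C6-C5 rises to a double bond. N8-N7 becomes a triple bond. The varied group thus sits on C6, an atom that keeps both its ring neighbours and is bonded directly to C5, which loses its bond to N8. The products are dinitrogen and an open-chain diene running from the methylene end at C9 through C2 and C6 to C5, which keeps the phenyl group.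

The energies in both media rest on the geometries optimised in the gas phase; two barriers that lie 1.0 kcal/mol or less apart count as too close to call; the zero of both barriers is the reactant at its lowest located minimum; electronic energy and the level B3LYP-D3(BJ)/def2-SVP hold for every barrier here.

For the ethyl member the barrier in the gas phase is 9.2 kcal/mol, for the chloro member it is 7.5 kcal/mol; the chloro member's is the lower by 1.7 kcal/mol.

The barriers in a conductor-like polarizable continuum model of toluene are 9.9 kcal/mol for the ethyl member and 7.7 kcal/mol for the chloro member; between the two lies a gap of 2.2 kcal/mol, the chloro member being the lower.

From the gas phase to the conductor-like model of toluene the ethyl member's barrier moves by +0.7 kcal/mol and the chloro member's by +0.2 kcal/mol; the chloro member's barrier less the ethyl member's makes a gap of -1.7 kcal/mol before the change and of -2.2 kcal/mol after, a move of 0.5 kcal/mol.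

Over 315 counted pairs, made of 253 reactions of this class, a barrier's move has a median size of 1.1 kcal/mol, a gap's move one of 0.2 kcal/mol, and eight of ten gaps move by no more than 0.4 kcal/mol; counted over the 144 pairs whose gap is called in the gas phase: the same order in the conductor-like model of toluene in 127, the other order in none, too close to call in 17; this pair is among those counted.

Should a further pair of this class come up, take the gap in the gas phase as the estimate of the gap in the conductor-like model of toluene, usually to within 0.4 kcal/mol; against a gap's 0.2 kcal/mol, a barrier's own median move is 1.1 kcal/mol: twice as much or more; what is counted is how the change of medium carries through a pair, not the error of the continuum model.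

Worked on this pair: a move of 0.5 kcal/mol, beyond the 0.4 kcal/mol that eight of ten keep; the pair's order holds: the chloro member has the lower barrier in the gas phase and in the conductor-like model of toluene.

How often such an estimate holds was counted on some computed cases of the class; for further cases it may hold less often.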